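`CC(C)C[C@H:1]([CH:7]=[CH2:3])[N+:9](C)(C)[O-:6]>>CC(C)C/[CH:1]=[CH:7]/[CH2:3][O:6][N:9](C)C`

`CC(C)[C@H:1]([CH:7]=[CH2:3])[N+:9](C)(C)[O-:6]>>CC(C)/[CH:1]=[CH:7]/[CH2:3][O:6][N:9](C)C`

The pair shown is made of two reactions of a single class: each time, from left to right as drawn, a [2,3]-Meisenheimer rearrangement of an allylic amine oxide.

The single change between the two structures is the group on C1: an isobutyl group in the isobutyl member, an isopropyl group in the isopropyl member. In the isopropyl member the branching carbon of that group is bonded to C1 itself; in the isobutyl member a methylene carbon stands between the branching carbon and C1. On the left-hand side of each reaction stands an allylic amine oxide: N9 bears a formal positive charge and is bonded to C1, to O6 and to two methyl groups, O6 bears a formal negative charge, and C1 is a stereocentre that also carries the vinyl unit of C7 and C3. On the right-hand side stands a neutral open chain running C1, C7, C3, O6, N9. In both members C3-O6 is a new bond, and C1-N9 is lost. C7-C1 rises to a double bond, and C3-C7 drops to a single bond. On the left-hand side the varied group sits on C1, an atom whose bonds change, with N9 and C7 as its neighbours. On the right-hand side it sits on C1 again, now one end of the double bond.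

The reaction energies compared are electronic ones, from the single level B3LYP-D3(BJ)/def2-SVP; both reaction energies are defined alike: the difference between the reactant and the product, each at its lowest located minimum, with the left-hand side subtracted; structures are not part of the comparison: reactants and products are the gas-phase ones in both media; lower means further towards the negative; at 1.0 kcal/mol or less apart, two reaction energies are too close to call. In the gas phase the reaction energy of the isobutyl member is -17.1 kcal/mol and that of the isopropyl member -17.4 kcal/mol: too close to call, the difference being 0.3 kcal/mol. In a conductor-like polarizable continuum model of acetonitrile, -10.0 kcal/mol is computed as the reaction energy of the isobutyl member, -11.1 kcal/mol as that of the isopropyl member, so that the isopropyl member lies 1.1 kcal/mol lower. The isopropyl member's reaction energy less the isobutyl member's equals the energy of an exchange on paper, in which the isopropyl member's reaction runs forwards and the isobutyl member's backwards. On going from the gas phase to the conductor-like model of acetonitrile the reaction energy of the isobutyl member shifts by +7.1 kcal/mol, the one of the isopropyl member by +6.3 kcal/mol; with its sign, the difference is -0.3 kcal/mol before and -1.1 kcal/mol after the change, 0.8 kcal/mol apart. The count for this class covers 128 pairs built from 81 reactions: 0.8 kcal/mol is the median size of a difference's change, 6.6 kcal/mol that of a reaction energy's shift; in eight pairs out of ten the change is 1.3 kcal/mol or less; a lower member is named in the gas phase in 81 pairs; in the conductor-like model of acetonitrile that member stays lower in 72, gives way in none, and the call is too close in 9; this pair is one of the pairs counted for the class. Looking ahead to the next pair of this class, estimate the difference in the conductor-like model of acetonitrile by the one in the gas phase; eight times out of ten the two lie within 1.3 kcal/mol; of the 81 ranked pairs the ranking survives in 72; single reaction energies are shifted at least twice as much, 6.6 kcal/mol against 0.8 kcal/mol in the median; agreement between the two settings is counted; the accuracy of the continuum model is a separate matter. This pair's own difference changes by 0.8 kcal/mol between the two settings, within the rule's 1.3 kcal/mol; the call is too close in the gas phase; in the conductor-like model of acetonitrile the lower reaction energy belongs to the isopropyl member.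

How often such an estimate holds was counted on some computed cases of the class; for further cases it may hold less often.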